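Before anything is asked of it, what is the first structure? It is `O=COC1(C=O)CC1`, with labels `O=[CH:6][O:7][C:2]1([CH:1]=O)C[CH2:9]1`. A ring of three carbon atoms is drawn, and one ring carbon bears two groups. That carbon is C2. One of its groups is an aldehyde group, whose carbon is C1. The other is a formate ester group: O7 sits on C2 and holds the formyl carbon C6. C9 is one of the two ring methylene carbons, and it is bonded to C2.

An atom keeps its label through the whole chain. Among like atoms of a molecule, which one carries a label on is our convention, no finding. From the first structure to the last, by the labels: C1-C6 is there at the end and was not at the start; C6-O7 and C2-C1 were there at the start and are not at the end; C9-C6 forms and breaks again on the way; C9-C2 breaks and forms again on the way.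

That is a ledger and nothing beyond it. What does each step do to the molecule? What does each step cost? Where does this road stand once both steps have been laid down? The questions are taken one step at a time.

What has to be known of the first step, to begin with, is which bonds it touches. In step 1 C9-C6 forms and C9-C2 and C6-O7 break. The molecule this gives is `O=CCCC(=O)C=O`, with labels `O=[CH:6][CH2:9]C[C:2](=[O:7])[CH:1]=O`. What can be read off it? The three-membered ring is gone, and an open carbon skeleton stands in its place. The formyl carbon C6 now sits on C9, as an aldehyde at one tip of the skeleton. O7 is bonded to C2 alone and is drawn as a ketone oxygen. The aldehyde carbon C1 stands next to that ketone, on C2. In this step, then, a formyl group has been taken from oxygen and set on carbon.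

How high is the saddle point between these two pictures? A number can be trusted only when one knows what kind of number it is and whose it is. The energies are electronic energies, without zero-point or thermal corrections; the level is B3LYP-D3/TZVP, the medium the gas phase; a barrier counts from the side before its step, each molecule optimised on its own. A trained classifier tied each saddle point to its reaction in the RGD1 data set, which reports no path followed from any of them at a DFT level; the energies, at B3LYP-D3/TZVP, are the set's own; bond orders and charges are ours, at B3LYP-D3(BJ)/def2-SVP on its geometries. With that said, the calculation gives a barrier of 64.8 kcal/mol for step 1. Between the two sides it finds a reaction energy of -8.8 kcal/mol for step 1.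

What does the saddle point itself look like? The reacting atoms C2, O7, C6 and C9 form a ring of four atoms there. How far apart are they? The optimised structure has C9-C6 at 2.13 Å and C9-C2 at 1.87 Å and C6-O7 at 1.83 Å at the saddle point of step 1. Is a distance enough to say how much bond there is? A further measure helps, and its meaning has to be fixed: bond orders are Wiberg bond orders in the IAO basis and charges are IAO charges, at B3LYP-D3(BJ)/def2-SVP on the data set's geometries. By that measure the saddle point shows a bond order of 0.36 for C9-C6 at the saddle point of step 1, a bond order of 0.42 for C9-C2 and a bond order of 0.40 for C6-O7. And the carbon-oxygen bond that the product draws as double? For it the analysis has a bond order of 1.22 for C2-O7 at the saddle point of step 1.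

Now the second step, whose reactant is the open-chain molecule just described. Which bonds does it touch? In step 2 C9-C2 and C1-C6 form and C9-C6 and C2-C1 break. It gives two molecules, `O=C1CC1` and `O=CC=O`, with labels `C1[CH2:9][C:2]1=[O:7]` and `O=[CH:6][CH:1]=O`. One of them is a ring of three carbon atoms with a ketone oxygen on one of them. By the labels, C9 is bonded to C2 in it, and O7 is the oxygen on C2. The other product is two aldehyde groups joined carbon to carbon, C1 to C6. The formyl carbon C6, which sat on C9 in the reactant of this step, sits on C1 in the product.

What does this exchange of partners cost? For it the data set has a barrier of 99.0 kcal/mol for step 2. For the back reaction it has a reverse barrier of 48.6 kcal/mol for step 2. The two sides are set apart by a reaction energy of 50.4 kcal/mol for step 2.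

And the picture at the top? The reacting atoms C9, C2, C1 and C6 form a ring of four atoms at this saddle point too. Its geometry has C9-C2 at 1.66 Å and C1-C6 at 1.99 Å and C9-C6 at 2.37 Å and C2-C1 at 1.86 Å at the saddle point of step 2. For the two forming bonds the bond orders come out as a bond order of 0.64 for C9-C2 and a bond order of 0.33 for C1-C6. For the two breaking bonds they come out as a bond order of 0.15 for C9-C6 and a bond order of 0.43 for C2-C1.

Both steps are told. May their numbers be put on one scale, and what may be read from them there? No number here says that a molecule would take this road. Each step stands in the data set as an entry of its own, and we have laid them end to end: one entry's product is the next entry's reactant, and its energies in the two entries agree within 0.05 kcal/mol.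

One group of numbers is about where things stand on that common scale. From the product of step 1 it is 73.6 kcal/mol back over step 1's saddle point and 99.0 kcal/mol on over step 2's: the way back is the lower one. As for the top, the highest point of this chain is the saddle point of step 2, 90.2 kcal/mol above the starting molecule. As for the far side, the end of this chain lies 41.6 kcal/mol above the starting molecule.

The other group is about the barriers set against each other and about the arithmetic behind the top. The largest barrier, 99.0 kcal/mol, is step 2's, and no rise to a later saddle point is larger: judged by electronic energy, step 2 is the slowest step of this chain. The arithmetic is short: the product of step 1 lies 8.8 kcal/mol below the starting molecule; step 2's barrier is 99.0 kcal/mol; so its saddle point lies 90.2 kcal/mol above the starting molecule.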